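`F[C:6]([CH:5]=[CH2:4])=[CH2:1].COC(=O)[CH:8]=[CH2:7]`

The bonds change inside a ring of six atoms: C1, C6, C5 and C4 from the fluorinated diene `[CH2:4]=[CH:5][C:6](=[CH2:1])F`, and C7 and C8 from the acrylate `[CH2:7]=[CH:8]C(=O)OC`. The diene is s-cis and the approach is exo. C4-C7 forms and C1-C8 forms, which closes the carbon ring of `COC(=O)[C@@H:8]1[CH2:7][CH2:4][CH:5]=[C:6](F)[CH2:1]1`. Inside the diene, C5-C6 rises to a double bond, while C4-C5 drops to a single bond and C6-C1 drops to a single bond. In the acrylate, C7-C8 drops to a single bond. The fluorine stays on C6 and the ester group stays on C8.

That is one saddle point. How high is it, and what does the height depend on once I ask which kind of energy is meant and where the count begins?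

A convention comes before any figure: what follows is electronic energy at ωB97M-V/def2-TZVP on geometries from B3LYP-D3(BJ)/def2-SVP in the gas phase wherever nothing else is named, with each barrier counted from the separated molecules. On those terms the calculation finds an 18.6 kcal/mol barrier in electronic energy above the separated molecules at ωB97M-V/def2-TZVP//B3LYP-D3(BJ)/def2-SVP in the gas phase.

Now I change the kind of energy and keep the zero where it is. With the vibrational ground level included, the same saddle point shows a 20.3 kcal/mol barrier in electronic energy with zero-point energy above the separated molecules at ωB97M-V/def2-TZVP//B3LYP-D3(BJ)/def2-SVP in the gas phase. The thermal step comes next, and going from electronic energy to enthalpy at B3LYP-D3(BJ)/def2-SVP in the gas phase moves the barrier, counted from the separated molecules, by 0.9 kcal/mol, which counts as about the same. What does free energy do to the figure? The computed answer is a 33.2 kcal/mol barrier in free energy (harmonic, 1 atm) above the separated molecules at ωB97M-V/def2-TZVP//B3LYP-D3(BJ)/def2-SVP in the gas phase.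

That value treats every vibration as a stiff spring. The treatment of low modes after Grimme gives each vibration an entropy lying between that of a harmonic oscillator and that of a free rotor, moving toward the rotor as the vibration gets softer, and it leaves zero-point energy and enthalpy harmonic. Done this way, the result is a 33.8 kcal/mol barrier in free energy (low modes after Grimme, 1 atm) above the separated molecules at ωB97M-V/def2-TZVP//B3LYP-D3(BJ)/def2-SVP in the gas phase. The standard state is the remaining choice, and the same treatment then has a 31.9 kcal/mol barrier in free energy (low modes after Grimme, 1 M) above the separated molecules at ωB97M-V/def2-TZVP//B3LYP-D3(BJ)/def2-SVP in the gas phase.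

From where is all this counted, and what does the figure become when the starting point is moved? Back in the bare energy, the optimised structures yield a 20.7 kcal/mol barrier in electronic energy above the complex of the two partners at ωB97M-V/def2-TZVP//B3LYP-D3(BJ)/def2-SVP in the gas phase. In free energy, the climb from that complex comes out as a 25.0 kcal/mol barrier in free energy (harmonic, 1 atm) above the complex of the two partners at ωB97M-V/def2-TZVP//B3LYP-D3(BJ)/def2-SVP in the gas phase. How far apart do the two zeros lie on the geometry level itself? There, counted from the complex of the two partners the barrier in electronic energy at B3LYP-D3(BJ)/def2-SVP in the gas phase is 3.2 kcal/mol higher than counted from the separated molecules. Keep basis-set superposition in mind: with a double-zeta basis, partners that sit close use each other's basis functions, so the complex and the saddle point both come out a few kcal/mol too low relative to the separated molecules.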